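We stand at the board with what the forecaster sees: `O=[N+]([O-])c1cccc([C:6](=[CH:11]/[CH:9]=[CH2:3])/[CH:1]=[CH:8]\[CH3:5])c1>>O=[N+]([O-])c1cccc([C:6](/[CH:11]=[CH:9]\[CH3:3])=[CH:1]/[CH:8]=[CH2:5])c1`. The forecaster thought of H5 travelling from the methyl carbon C5 to the methylene end C3, across a chain of three double bonds.

Let us read the drawing ourselves, slowly. C5 is joined to C8, C8 carries a double bond to C1, and C1 is singly bonded to C6. C6 carries a double bond to C11, C11 is singly bonded to C9, and C9 carries a double bond to C3. That makes seven carbons in a row, with the nitrophenyl group on C6, the middle one. H5-C5 breaks and H5-C3 forms. C5-C8 rises to a double bond, C8-C1 drops to a single bond, and C1-C6 rises to a double bond. On the other arm, C6-C11 drops to a single bond, C11-C9 rises to a double bond, and C9-C3 drops to a single bond. Written without labels, reactant and product are one and the same molecule.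

As drawn, from left to right, this step is a [1,7]-sigmatropic hydrogen shift.

The forecaster reasoned that the chain would have to coil until C5 and C3 came close. It thought that this coiling would cost something, and it judged the open chain flexible enough to pay that price. The forecaster argued that the longer chain would delocalise the transition state, and it expected the twisting to push the barrier up again. The forecaster reasoned that the nitrophenyl group on C6 would act on both ends equally. It expected the barrier to stay near that of a bare triene. The two halves should be electronic mirror images, so the forecaster expected a symmetric transition state. The hydrogen should sit roughly midway, and the two partial bonds to H5 should stretch alike. The forecaster concluded that the transition state would be central. A figure for the barrier and one for each of those two bonds would rest on these arguments.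

Now we turn to the calculation, and we fix our convention: unless something else is named, an energy here is an electronic energy at ωB97M-V/def2-TZVP on geometries from B3LYP-D3(BJ)/def2-SVP in the gas phase, and a barrier is counted from the reactant at its lowest located minimum. We start with the balance between the two ends of the step, where the calculation has a reaction energy in electronic energy between the separate, relaxed molecules of the two sides at ωB97M-V/def2-TZVP//B3LYP-D3(BJ)/def2-SVP in the gas phase that comes to 0.0 kcal/mol.

How high is the climb? With the saddle point and the minima on both sides kept as optimised at B3LYP-D3(BJ)/def2-SVP, the barrier in electronic energy above the reactant at its lowest located minimum in the gas phase comes to 21.0 kcal/mol at B3LYP-D3(BJ)/def2-SVP, 22.1 kcal/mol at B3LYP-D3(BJ)/6-31G(d), 25.3 kcal/mol at M06-2X/6-311+G(d,p), 19.2 kcal/mol at PBE0-D3(BJ)/def2-SVP and 27.3 kcal/mol at ωB97M-V/def2-TZVP. Against that last figure, the blind forecast of 24.0 kcal/mol for the barrier in electronic energy above the reactant at its lowest located minimum at ωB97M-V/def2-TZVP//B3LYP-D3(BJ)/def2-SVP in the gas phase came out 3.3 kcal/mol too low.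

Now the continuum models, one polar and one apolar by name of solvent. Going from the gas phase to the SMD (solvation model based on density) continuum model of acetonitrile at B3LYP-D3(BJ)/def2-SVP, in electronic energy, moves the barrier, counted from the reactant at its lowest located minimum, by 0.0 kcal/mol, which counts as about the same. Going from the gas phase to the SMD (solvation model based on density) continuum model of toluene at B3LYP-D3(BJ)/def2-SVP, in electronic energy, moves the barrier, counted from the reactant at its lowest located minimum, by 0.2 kcal/mol, which counts as about the same.

What lies between the two ends of the path? The path has a single stage.

We go to the geometry and take the bond that breaks, where the optimised structures have H5-C5 measuring 1.11 Å at the reactant end of the path and then H5-C5 measuring 1.37 Å at the transition state. The forecast of 1.42 Å for H5-C5 came out 0.05 Å too long, which counts as a hit. Over on the receiving carbon, we write down H5-C3 measuring 1.11 Å at the product end of the path and then H5-C3 measuring 1.37 Å at the transition state. The forecast of 1.42 Å for H5-C3 came out 0.05 Å too long, which counts as a hit.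

How far have the bonds come? We need our terms on the board for that: the bond orders are of Wiberg's kind, in the IAO basis and the charges are IAO charges, at B3LYP-D3(BJ)/def2-SVP. Around the hydrogen the calculation has H5-C5 with a bond order of 0.45 at the transition state and H5-C3 with a bond order of 0.45. Along the arm that held the methyl carbon we read C5-C8 with a bond order of 1.36, C8-C1 with a bond order of 1.46 and C1-C6 with a bond order of 1.36. Along the other arm we read C6-C11 with a bond order of 1.36, C11-C9 with a bond order of 1.47 and C9-C3 with a bond order of 1.36.

We also look at the atoms themselves. The migrating hydrogen has 0.14 e on H5 at the reactant end of the path and then 0.16 e on H5 at the transition state. The carbon it departs from has -0.39 e on C5 at the reactant end of the path and then -0.33 e on C5 at the transition state. The carbon that receives it has -0.27 e on C3 at the reactant end of the path and then -0.33 e on C3 at the transition state.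

Now we put the progress of the two bonds to H5 side by side. H5-C5 stands at 52% of its change in bond order, and H5-C3 stands at 48% of its change in bond order. On average the two forming and breaking bonds stand at 50% of their change in bond order. H5-C5 and H5-C3 are about equally far along at the transition state. The blind forecast that the transition state would be central holds: the transition state is central.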